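How high is the barrier for this step, and how long are the changing bonds at its transition state: `c1ccc(OC)c(c1)/C=C/C(c1[c:10]([cH:9][c:4]2occc2c1OC)[O:8][CH2:6][CH:3]=[CH2:2])=O>>COC1=C([C:10](=[O:8])[C@@H:9]([c:4]2occc12)[CH2:2][CH:3]=[CH2:6])C(/C=C/c1ccccc1OC)=O`?

The forecaster reasoned from the structures alone that the acyl group on the other carbon beside C10 would leave C9 as the only open position for C2. Now read the drawing with me, slowly. In the reactant, C6 of the allyl group is bonded to O8, O8 is bonded to the ring carbon C10, and C9 is bonded to both C10 and C4 of the furan ring. The reaction is the Claisen rearrangement of an allyl aryl ether. C2-C9 forms and C6-O8 breaks. In the product, O8-C10 has risen to a double bond, C3-C6 has risen to a double bond, and C2-C3 has dropped to a single bond.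

Next comes the height of the barrier. The forecaster argued that the furan ring would survive the step, so the cost to the six-membered ring should be slightly smaller than for a simple phenyl ether. The forecaster expected electron density from the ring oxygen on C4 and from the methoxy group to help C9 act as a nucleophile. The forecaster thought the polarised ring and the twisted acyl group beside O8 should lower the barrier. From all this the forecaster inferred a single figure for the barrier.

The two lengths came from a picture of the transition state. The forecaster reasoned that C9 would be a reluctant partner, so C2-C9 should remain long. The forecaster expected C6-O8 to be strongly stretched, and the acyl-substituted ring should make the phenoxy-like oxygen a good leaving fragment.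

Those were the expectations, so let us set the calculation beside them. The energies and geometries were obtained with OrbMol v2, a neural network potential. Here the zero is the minimum at the start of the path, with gas-phase electronic energy.

This step carries a 33.2 kcal/mol barrier. The blind forecast of 33.0 kcal/mol for the barrier came out 0.2 kcal/mol too low. For the step as a whole, the calculation reports a 2.6 kcal/mol reaction energy from one end of the path to the other. The path started from one initial conformer.

Now look inside the saddle point. The bond orders are of Wiberg's kind, from GFN2-xTB. The two bonds drawn as forming and breaking show a C2-C9 bond order of 0.33 in the transition structure and a C6-O8 bond order of 0.35. The ring bonds at C9 show a C10-C9 bond order of 1.22 and a C9-C4 bond order of 1.23. The remaining three bonds on our list show an O8-C10 bond order of 1.42, a C3-C6 bond order of 1.45 and a C2-C3 bond order of 1.49.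

Take the lengths one bond at a time. The product has C2-C9 at 1.55 Å in the path's last minimum, and the saddle point has C2-C9 of length 2.19 Å at the transition state. The forecast of 2.32 Å for C2-C9 lay 0.13 Å too long. On the other bond, the reactant has C6-O8 measuring 1.44 Å at the path's reactant end, and the saddle point has C6-O8 measuring 2.04 Å at the transition state. The forecast of 2.12 Å for C6-O8 came out 0.08 Å too long. The potential was trained to match ωB97M-V in def2-TZVPD. To match DFT on steps of this kind, the energy of the saddle point was lowered by three tenths of a kcal/mol.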